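The forecaster's first thought was that the four-carbon unit would add across the ring double bond of the lactone in a single transition state. I start from there and go through its reasoning before I look at any number.

Let me fix the atoms. The whole change is `CC(=O)O[C:1]([CH:8]=[CH2:4])=[CH2:3].O=C1OC[CH:5]=[CH:7]1>>CC(=O)O[C:1]1=[CH:8][CH2:4][C@@H:5]2COC(=O)[C@@H:7]2[CH2:3]1`. To name the molecules: partner A is `[CH2:4]=[CH:8][C:1](=[CH2:3])OC(C)=O`, which bears C1, C3, C4 and C8, and partner B is `O=C1[CH:7]=[CH:5]CO1`, which bears C5 and C7. The acetoxy group sits on C1. C3 and C4 are the two methylene ends. In the lactone, C7 stands next to the carbonyl carbon and C5 stands one atom further out. C4-C5 forms and C3-C7 forms. A six-membered carbon ring results, fused to the five-membered lactone.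

Now the forecaster's argument on the lengths. It reasoned that the oxygen on C1 would feed lone-pair density toward C3. It thought that the lactone carbonyl would pull density mainly from C5, and that C7 would be the weaker acceptor site. The forecaster judged the two pairings to be mismatched in opposite directions, so it expected the unevenness between the two new bonds to cancel in part. It still expected the contact at C5 to be the tighter of the two, since it thought C5 the more electrophilic carbon.

Next, its argument on the barrier. The forecaster pictured a weak donor on one partner and a moderately activated ester on the other. It thought the regiochemistry to be the electronically weaker one, so it expected a barrier in the middle range. For the position, the forecaster reasoned that both new bonds would still be long and that the double bonds would be only partly shifted. It guessed a central transition state.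

Now the geometry. I take the C5 contact. The optimised saddle point has C4-C5 at 2.20 Å at the transition state. On this distance, the forecast of 2.17 Å for C4-C5 came out 0.03 Å too short, which counts as a hit. Then the other contact. The same structure shows C3-C7 at 2.29 Å. The forecast of 2.30 Å for C3-C7 came out 0.01 Å too long, which counts as a hit. The saddle point carries a single imaginary frequency of 491i cm-1.

I need an energy now, and a convention with it. Throughout, energies are given in electronic energy at ωB97M-V/def2-TZVP//B3LYP-D3(BJ)/def2-SVP in the gas phase, unless something else is named, and a barrier is counted from the separated molecules. The path computed for this step runs through the endo saddle point. How high is the climb? The calculation gives a barrier in electronic energy above the separated molecules at ωB97M-V/def2-TZVP//B3LYP-D3(BJ)/def2-SVP in the gas phase that comes to 19.5 kcal/mol. For the height, then: the blind forecast of 23.0 kcal/mol for the barrier in electronic energy above the separated molecules at ωB97M-V/def2-TZVP//B3LYP-D3(BJ)/def2-SVP in the gas phase came out 3.5 kcal/mol too high.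

One question is left. How far along are the bonds at the saddle point? I commit to the definitions: bond orders are Wiberg bond orders in the IAO basis and charges are IAO charges, at B3LYP-D3(BJ)/def2-SVP. By that count, C4-C5 has made 39% of its change in bond order at the transition state, and C3-C7 has made 31% of its change in bond order. Averaged, the two forming bonds have made 35% of their change in bond order on average. Regarding the position along the path, the blind forecast that the transition state would be central does not hold: this is an early transition state.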